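Two bonds have to change in `COC[S-:9].CC(C)[S:4][S:2]C>>COC[S:9][S:4]C(C)C.C[S-:2]`: S9-S4 forms and S4-S2 breaks. As drawn, from left to right, this step is a thiol-disulfide exchange, in which a thiolate attacks one sulfur of a disulfide and the other sulfur leaves as a thiolate. This calculation treats one thiolate anion and one disulfide in a continuum model of the solvent, with no explicit solvent molecule and with no thiol or added base. For what comes next, partner A is `COC[S-:9]`, which bears S9, and partner B is `C[S:2][S:4]C(C)C`, which bears S2 and S4. S9 carries the negative charge and is joined to a methylene group that bears a methoxy group. S4 bears an isopropyl group, and S2 bears a methyl group.

What has to be known before any height is worth asking about? Does the new bond grow while the old one is still present, or does one event finish before the other starts? Does a minimum lie between them? In the calculation, the path runs through a single transition state, with no minimum between the two events. The saddle point is therefore the structure to inspect.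

What are its two distances, and how do the three sulfurs line up? The optimised structure has S9-S4 at 2.42 Å and S4-S2 at 2.58 Å at the transition state, with an angle S9-S4-S2 of 170° at the transition state. A distance means little without its reference. At the two ends of the path the calculation has S4-S2 measuring 2.09 Å at the reactant end of the path and S9-S4 measuring 2.09 Å at the product end of the path. Lengths are one measure, and bond orders and charges are the next. The charges are IAO charges and the bond orders are of Wiberg's kind, in the IAO basis, at B3LYP-D3(BJ)/ma-def2-SVP (with p functions on hydrogen).

How far has each bond come? The saddle point has an S9-S4 bond order of 0.57 at the transition state and an S4-S2 bond order of 0.42. As shares of the whole change, S9-S4 has covered 56% of the way to its product bond order, and S4-S2 has covered 59% of the way to its product bond order. Do the two changes run one after the other? Along the path S4-S2 and S9-S4 change together, with a synchronicity of 0.98 at the transition state. Where between reactant and product does this point lie? The transition state is central.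

Which partner gives electrons? The frontier orbitals are one place to look: the gap from the HOMO of partner B to the LUMO of partner A at B3LYP-D3(BJ)/ma-def2-SVP (with p functions on hydrogen), 7.1 eV, is larger than the gap from the HOMO of partner A to the LUMO of partner B at B3LYP-D3(BJ)/ma-def2-SVP (with p functions on hydrogen), 4.2 eV. The charges address the same question directly: partner A has given up 0.59 e of charge at the transition state, and partner B has taken up 0.59 e of charge at the transition state. The attacking sulfur starts with a charge of -0.86 e on S9 at the reactant end of the path and arrives at a charge of -0.36 e on S9 at the transition state. The leaving sulfur starts with a charge of -0.01 e on S2 at the reactant end of the path and arrives at a charge of -0.49 e on S2 at the transition state.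

Only now comes the height. Energies are given in electronic energy at ωB97M-V/def2-TZVP//B3LYP-D3(BJ)/ma-def2-SVP (with p functions on hydrogen) in a conductor-like polarizable continuum model of water and a barrier is counted from the separated molecules, unless something else is named; the geometries were optimised in that medium too. The calculation gives an 11.5 kcal/mol barrier at ωB97M-V/def2-TZVP//B3LYP-D3(BJ)/ma-def2-SVP (with p functions on hydrogen) in a conductor-like polarizable continuum model of water, in electronic energy, above the separated molecules. How is a climb of this kind shared between bending each partner into shape and the interaction of the bent partners? The 0.3 kcal/mol of electronic energy to distort partner A, the 23.2 kcal/mol of electronic energy to distort partner B and the electronic interaction energy of -19.7 kcal/mol between them add up to the barrier of 3.8 kcal/mol in electronic energy above the separated molecules at B3LYP-D3(BJ)/ma-def2-SVP (with p functions on hydrogen) in a conductor-like polarizable continuum model of water.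

Where does the step end? Its two sides are separated by a 3.0 kcal/mol reaction energy at ωB97M-V/def2-TZVP//B3LYP-D3(BJ)/ma-def2-SVP (with p functions on hydrogen) in a conductor-like polarizable continuum model of water, in electronic energy, between the separate, relaxed molecules of the two sides.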